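In `O=[CH:3][CH:9](O)[C:1](O)=[O:7]` the central carbon C9 carries three groups: a hydroxyl group, the formyl group built on C3, and the carboxylic acid group built on C1, whose carbonyl oxygen is O7. The formyl carbon C3 and the oxygen O7 are therefore separated by two atoms, C9 and C1. The product `O=[CH:3][O:7]/[C:1](O)=[CH:9]\O` has the formyl group on O7. Read from the drawn structures, C3-O7 forms and C9-C3 breaks, while C9-C1 rises to a double bond and C1-O7 drops to a single bond. The formyl group thus passes from carbon to oxygen, and what was an acid group ends as part of an alkene that bears a hydroxyl group at each carbon and the formate ester at C1. At the saddle point the reacting atoms C3, C9, C1 and O7 form a ring of four atoms.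

The saddle point and the minima on both sides of it were optimised at B3LYP-D3(BJ)/def2-SVP in the gas phase; the other levels enter as single points on these structures. Two questions are open. How high is the barrier for this formyl shift at the level of the geometries? And what number does each of the other levels attach to the same step?

A convention comes before any energy: unless something else is named, an energy here is an electronic energy at B3LYP-D3(BJ)/def2-SVP in the gas phase, and a barrier is counted from the minimum at the reactant end of the path. For the barrier, with the saddle point and the minima on both sides kept as optimised at B3LYP-D3(BJ)/def2-SVP, the barrier in electronic energy above the minimum at the reactant end of the path in the gas phase comes to 53.6 kcal/mol at B3LYP-D3(BJ)/def2-SVP, 53.7 kcal/mol at B3LYP/def2-SVP and 56.3 kcal/mol at ωB97M-V/def2-TZVP.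

The reaction energies form a separate matter. The level of the geometries assigns the step a reaction energy of 22.6 kcal/mol in electronic energy between the minima at the two ends of the path at B3LYP-D3(BJ)/def2-SVP in the gas phase. The second level yields a reaction energy of 22.4 kcal/mol in electronic energy between the minima at the two ends of the path at B3LYP/def2-SVP//B3LYP-D3(BJ)/def2-SVP in the gas phase. The third level returns a reaction energy of 24.3 kcal/mol in electronic energy between the minima at the two ends of the path at ωB97M-V/def2-TZVP//B3LYP-D3(BJ)/def2-SVP in the gas phase.

What remains is the difference in barrier against the level of the geometries, taken in the same order of levels. For the first of the two single-point levels, set against B3LYP-D3(BJ)/def2-SVP, B3LYP/def2-SVP//B3LYP-D3(BJ)/def2-SVP moves the barrier, counted from the minimum at the reactant end of the path, by 0.1 kcal/mol, which counts as about the same, both in electronic energy in the gas phase. For the other one, set against B3LYP-D3(BJ)/def2-SVP, ωB97M-V/def2-TZVP//B3LYP-D3(BJ)/def2-SVP raises the barrier, counted from the minimum at the reactant end of the path, by 2.7 kcal/mol, both in electronic energy in the gas phase.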